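`FC(F)(F)[C@H:6]([CH:4]=[CH2:7])[C@H:1](c1ccccc1)[CH:8]=[CH2:2]`

Two bonds carry this lecture: C7-C2 has to be made and C6-C1 has to be broken, and you see both in `FC(F)(F)[C@H:6]([CH:4]=[CH2:7])[C@H:1](c1ccccc1)[CH:8]=[CH2:2]>>FC(F)(F)/[CH:6]=[CH:4]/[CH2:7][CH2:2]/[CH:8]=[CH:1]/c1ccccc1`. The step drawn here, read from left to right, is a Cope rearrangement.

Read the left-hand side with me, atom by atom. C6 carries the trifluoromethyl group and one hydrogen, and C1 carries the phenyl ring and one hydrogen. C6 and C1 are joined to each other, and that is the bond that breaks. C6 is also joined to C4, and C4 is tied by a double bond to C7, a methylene end. On the other side, C1 is joined to C8, and C8 is tied by a double bond to C2, the other methylene end. So you have a chain of six carbons, in the sequence C7, C4, C6, C1, C8, C2, with a double bond at each end of it.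

A word of vocabulary for what is coming: by bond order is meant the Wiberg bond order in the IAO basis, by charge the IAO charge.

Now read the right-hand side. C7 and C2 are two methylene carbons joined by the new bond. C4-C6 rises to a double bond, and the trifluoromethyl group stays on C6. C1-C8 rises to a double bond, and the phenyl ring stays on C1. C7-C4 drops to a single bond, and C8-C2 drops to a single bond. The reacting atoms form a ring of six atoms at the transition state, and its shape is a chair. Along the path the bonds change in one stage.

You need one convention for the energies. Energies are given in electronic energy at B3LYP-D3(BJ)/def2-SVP in the gas phase and a barrier is counted from the minimum at the reactant end of the path, unless something else is named.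

Now walk the path from the reactant end. Keep your eye on C7 and C2, and on C6 and C1: once 3% of the stretch of the path in which the bonds change lies behind, the electronic energy at B3LYP-D3(BJ)/def2-SVP in the gas phase has come to 9.7 kcal/mol above the minimum at the reactant end of the path; C7-C2 measures 2.70 Å (bond order 0.04), C6-C1 measures 1.66 Å (0.88).

Where does the transition state lie? The transition state is reached at 51% of the stretch of the path in which the bonds change. At that place, look again at C7 and C2, and at C6 and C1: once 51% of the stretch of the path in which the bonds change lies behind, the electronic energy at B3LYP-D3(BJ)/def2-SVP in the gas phase has come to 26.2 kcal/mol above the minimum at the reactant end of the path; C7-C2 measures 2.25 Å (bond order 0.35), C6-C1 measures 2.17 Å (0.42).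

How far has the change in bond order gone on average? The two forming and breaking bonds have made 46% of their change in bond order at the transition state, on average: by that measure (under 40% early, over 60% late) it is central; where it lies on the way, in per cent of the stretch, is another measure.

How high is the barrier? You are looking at a 26.2 kcal/mol barrier above the minimum at the reactant end of the path, in electronic energy at B3LYP-D3(BJ)/def2-SVP in the gas phase. Right beside it stands a 34.6 kcal/mol barrier above the minimum at the reactant end of the path, in electronic energy at ωB97M-V/def2-TZVP//B3LYP-D3(BJ)/def2-SVP in the gas phase.

The point at 51% of the stretch of the path in which the bonds change is not the path's end: its energy stands 33.7 kcal/mol above the minimum at the product end of the path. The step has a -7.5 kcal/mol reaction energy between the minima at the two ends of the path, in electronic energy at B3LYP-D3(BJ)/def2-SVP in the gas phase.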